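`C/[N:5]=[N+:1](\C)[N-:8]C(=O)C(F)(F)F.Cl[C:2]#[CH:7]>>C[N:5]1[N:1](C)[N:8](C(=O)C(F)(F)F)[C:2](Cl)=[CH:7]1`

`C/[N:5]=[N+:1](\C)[N-:8]C(=O)C(F)(F)F.C[C:2]#[CH:7]>>C[N:5]1[N:1](C)[N:8](C(=O)C(F)(F)F)[C:2](C)=[CH:7]1`

Read from left to right, both reactions drawn here are of one class: each is a 1,3-dipolar cycloaddition of an azimine to an alkyne.

Both the chloro member and the methyl member start from one and the same azimine. Its chain of three nitrogens runs from N5, which carries a methyl group and is double-bonded to N1, through N1, which carries a second methyl group and a formal positive charge, to N8, which carries a formal negative charge and a trifluoroacetyl group. The partner in each member is a terminal alkyne, with a triple bond C7-C2 and a hydrogen on C7. In both reactions two bonds form: N5-C7 and N8-C2. No bond breaks. N5-N1 drops to a single bond, and C7-C2, triple in the alkyne, is a double bond in the product. The one change between the members is the group on C2: a chlorine atom in the chloro member, a methyl group in the methyl member. C2 gains a bond in the reaction, so the varied group sits directly on a reacting atom. Each product is a neutral five-membered ring of N5, N1, N8, C2 and C7, with the varied group on C2, next to N8 and its trifluoroacetyl group.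

Both members' barriers are counted from the separated molecules; all barriers here come from one level, B3LYP-D3(BJ)/def2-SVP, in the gas phase; at 1.0 kcal/mol or less a gap counts as too close to call; the geometries come from B3LYP-D3(BJ)/def2-SVP for both kinds of energy, the harmonic frequencies from the same level; 298.15 K and 1 atm, ideal gas, are the conditions of the free energies; two freely moving molecules have become one body at the saddle point, which trades translation and rotation for vibration, and the free energy counts this trade where the electronic energy does not.

In electronic energy one finds a barrier of 8.3 kcal/mol for the chloro member and of 6.0 kcal/mol for the methyl member, a gap of 2.3 kcal/mol with the methyl member as the lower.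

In free energy the barrier is 21.0 kcal/mol for the chloro member and 19.8 kcal/mol for the methyl member; the methyl member's is the lower by 1.2 kcal/mol.

With the change of the kind of energy the chloro member's barrier moves by +12.7 kcal/mol and the methyl member's by +13.8 kcal/mol; the methyl member's barrier less the chloro member's makes a gap of -2.3 kcal/mol before the change and of -1.2 kcal/mol after, a move of 1.1 kcal/mol.

For the 532 pairs counted in this class, which 359 reactions make up, a single barrier moves by a median of 13.1 kcal/mol, the gap of a pair by a median of 0.5 kcal/mol, signs left aside; eight of ten gaps keep within 1.0 kcal/mol; among the 355 pairs with a called gap in electronic energy the order is the same in free energy for 315, the other way round for 1 and too close to call for 39; this pair is among those counted.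

If a further pair of this class is in question, what the gap is in electronic energy serves as the estimate in free energy, and 1.0 kcal/mol is what eight of ten keep within; a single barrier is another matter: its median move, 13.1 kcal/mol, is at least twice the gap's, 0.5 kcal/mol; what is counted is how the change of the kind of energy carries through a pair, not the error of the harmonic treatment.

This pair's gap moves by 1.1 kcal/mol, beyond the 1.0 kcal/mol that eight of ten keep; the pair's order holds: the methyl member has the lower barrier in electronic energy and in free energy.

How often such an estimate holds was counted on some computed cases of the class; for further cases it may hold less often.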